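In `CC(C)(c1ccccc1F)[C:4]#[CH:9].C[S:6][OH:1]>>CC(C)(c1ccccc1F)/[CH:4]=[CH:9]/[S@@:6](C)=[O:1]` the bonds to make and break are these: C4-H1 forms, C9-S6 forms, O1-H1 breaks. C9 is the terminal alkyne carbon and carries its own hydrogen. C4 is the inner alkyne carbon, bonded to the quaternary carbon with the two methyl groups and the fluorophenyl ring. H1 starts on O1 and ends on C4, the sulfur ends on C9, and O1 stays on S6. C4-C9 is drawn triple on the left and double on the right, and O1-S6 single on the left and double on the right. The step drawn here, read from left to right, is a syn addition of a sulfenic acid to an alkyne over five centres, giving the vinyl sulfoxide.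

Note to self on where the numbers come from: the saddle point and the minima on both sides were optimised at B3LYP-D3(BJ)/def2-SVP in gas phase, and every other level here is a single point on those structures. What is open for this step? How high is the barrier at each level, what is the reaction energy at each, and how far does each barrier stand from the number of the optimisation level?

The level is B3LYP-D3(BJ)/def2-SVP in the gas phase and the energies are given in electronic energy, unless something else is named; a barrier is counted from the separated molecules. The optimisation level itself puts this saddle point at a barrier of 8.5 kcal/mol in electronic energy above the separated molecules at B3LYP-D3(BJ)/def2-SVP in the gas phase. Now the single points, one functional after another, with the basis sets in turn inside each. The step has a barrier of 5.9 kcal/mol in electronic energy above the separated molecules at PBE0-D3(BJ)/def2-SVP//B3LYP-D3(BJ)/def2-SVP in the gas phase. Its partner entry on the second basis set gives a barrier of 7.5 kcal/mol in electronic energy above the separated molecules at PBE0-D3(BJ)/def2-TZVP//B3LYP-D3(BJ)/def2-SVP in the gas phase. On to the next functional, where the saddle point comes out with a barrier of 17.9 kcal/mol in electronic energy above the separated molecules at M06-2X/6-311+G(d,p)//B3LYP-D3(BJ)/def2-SVP in the gas phase. That same functional on its other basis set has a barrier of 15.9 kcal/mol in electronic energy above the separated molecules at M06-2X/def2-TZVP//B3LYP-D3(BJ)/def2-SVP in the gas phase. The last entry for the saddle point is a barrier of 17.6 kcal/mol in electronic energy above the separated molecules at ωB97X-D/6-311+G(d,p)//B3LYP-D3(BJ)/def2-SVP in the gas phase.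

Now the whole step, from the alkyne and the sulfenic acid to the vinyl sulfoxide, in the same order of levels. The optimisation level has a reaction energy in electronic energy between the separate, relaxed molecules of the two sides at B3LYP-D3(BJ)/def2-SVP in the gas phase that comes to -26.2 kcal/mol. The single points start with a reaction energy in electronic energy between the separate, relaxed molecules of the two sides at PBE0-D3(BJ)/def2-SVP//B3LYP-D3(BJ)/def2-SVP in the gas phase that comes to -30.7 kcal/mol. Next on the list stands a reaction energy in electronic energy between the separate, relaxed molecules of the two sides at PBE0-D3(BJ)/def2-TZVP//B3LYP-D3(BJ)/def2-SVP in the gas phase that comes to -37.8 kcal/mol. Then comes a reaction energy in electronic energy between the separate, relaxed molecules of the two sides at M06-2X/6-311+G(d,p)//B3LYP-D3(BJ)/def2-SVP in the gas phase that comes to -20.4 kcal/mol. Its companion entry is a reaction energy in electronic energy between the separate, relaxed molecules of the two sides at M06-2X/def2-TZVP//B3LYP-D3(BJ)/def2-SVP in the gas phase that comes to -28.4 kcal/mol. The list closes with a reaction energy in electronic energy between the separate, relaxed molecules of the two sides at ωB97X-D/6-311+G(d,p)//B3LYP-D3(BJ)/def2-SVP in the gas phase that comes to -24.2 kcal/mol.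

Back to the saddle point, for the shifts against the optimisation level, keeping the order. For the entry that opened the list, going from B3LYP-D3(BJ)/def2-SVP to PBE0-D3(BJ)/def2-SVP//B3LYP-D3(BJ)/def2-SVP, in electronic energy in the gas phase, lowers the barrier, counted from the separated molecules, by 2.6 kcal/mol. Turning to the next functional, going from B3LYP-D3(BJ)/def2-SVP to M06-2X/6-311+G(d,p)//B3LYP-D3(BJ)/def2-SVP, in electronic energy in the gas phase, raises the barrier, counted from the separated molecules, by 9.4 kcal/mol. On its other basis set, going from B3LYP-D3(BJ)/def2-SVP to M06-2X/def2-TZVP//B3LYP-D3(BJ)/def2-SVP, in electronic energy in the gas phase, raises the barrier, counted from the separated molecules, by 7.4 kcal/mol. And for the closing entry, going from B3LYP-D3(BJ)/def2-SVP to ωB97X-D/6-311+G(d,p)//B3LYP-D3(BJ)/def2-SVP, in electronic energy in the gas phase, raises the barrier, counted from the separated molecules, by 9.1 kcal/mol.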